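`O[C@@]12C[C@H:5]([CH3:3])[C@@H:2]1[CH2:9]2`

A: Begin with the ring in which the bonds change. At the saddle point the reacting atoms form a ring of six: H3, C3, C5, C2, C9 and H9. The starting material is `C[C@H]1C[C@@]2(O)C[C@@H]12`, with labels `O[C@@]12C[C@H:5]([CH3:3])[C@@H:2]1[CH2:9]2`.

B: Read me the connections as drawn.

A: C3 is the methyl carbon and carries H3. C3 sits on C5, C5 is bonded to C2, C2 is bonded to C9, and C9 carries H9. Only H3 and H9 are unconnected at the start.

B: And the changes?

A: H3-H9 forms. C3-H3 breaks, C9-H9 breaks, C5-C2 breaks. C3-C5 rises to a double bond, and C9-C2 rises to a double bond. The products are `C=CCC1(O)C=C1` and `[H][H]`.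

B: So the four-membered ring opens at C5-C2, the three-membered ring stays and takes up a double bond, and the methyl end becomes part of an allyl group. The carbinol carbon and its hydroxyl group stand outside the reacting ring. Three bonds break in the same step. How high is the barrier, and how much does the number move when the level changes?

A: The convention comes before any energy: what follows is electronic energy at B3LYP-D3(BJ)/def2-SVP in the gas phase wherever nothing else is named, with each barrier counted from the minimum at the reactant end of the path. The geometries come from that level, where the calculation gives a 92.6 kcal/mol barrier in electronic energy above the minimum at the reactant end of the path at B3LYP-D3(BJ)/def2-SVP in the gas phase.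

B: And the energy between the ends of the path?

A: There the calculation gives a reaction energy of 56.1 kcal/mol in electronic energy between the minima at the two ends of the path at B3LYP-D3(BJ)/def2-SVP in the gas phase.

B: Now the same functional with its correction term removed, same basis set. What does it give?

A: For that change, going from B3LYP-D3(BJ)/def2-SVP to B3LYP/def2-SVP//B3LYP-D3(BJ)/def2-SVP, in electronic energy in the gas phase, raises the barrier, counted from the minimum at the reactant end of the path, by 2.3 kcal/mol. Its value for the ends is a reaction energy of 55.3 kcal/mol in electronic energy between the minima at the two ends of the path at B3LYP/def2-SVP//B3LYP-D3(BJ)/def2-SVP in the gas phase.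

B: Next functional, next basis set?

A: Here going from B3LYP-D3(BJ)/def2-SVP to M06-2X/def2-TZVP//B3LYP-D3(BJ)/def2-SVP, in electronic energy in the gas phase, raises the barrier, counted from the minimum at the reactant end of the path, by 6.7 kcal/mol. Between the ends it gives a reaction energy of 53.8 kcal/mol in electronic energy between the minima at the two ends of the path at M06-2X/def2-TZVP//B3LYP-D3(BJ)/def2-SVP in the gas phase.

B: And the remaining functional?

A: In that case going from B3LYP-D3(BJ)/def2-SVP to ωB97M-V/def2-TZVP//B3LYP-D3(BJ)/def2-SVP, in electronic energy in the gas phase, raises the barrier, counted from the minimum at the reactant end of the path, by 8.2 kcal/mol. For the ends the calculation gives a reaction energy of 56.3 kcal/mol in electronic energy between the minima at the two ends of the path at ωB97M-V/def2-TZVP//B3LYP-D3(BJ)/def2-SVP in the gas phase.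

B: Put the four barriers side by side for me.

A: In the calculation, with the saddle point and the minima on both sides kept as optimised at B3LYP-D3(BJ)/def2-SVP, the barrier in electronic energy above the minimum at the reactant end of the path in the gas phase comes to 95.0 kcal/mol at B3LYP/def2-SVP, 99.4 kcal/mol at M06-2X/def2-TZVP, 100.9 kcal/mol at ωB97M-V/def2-TZVP and 92.6 kcal/mol at B3LYP-D3(BJ)/def2-SVP.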